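`Fc1ccc([CH2:3]/[CH:8]=[CH:1]\[CH:10]=[CH:9]/[CH:6]=[CH2:7])cc1>>Fc1ccc(/[CH:3]=[CH:8]/[CH:1]=[CH:10]\[CH:9]=[CH:6]/[CH3:7])cc1`

`c1ccc([CH2:3]/[CH:8]=[CH:1]\[CH:10]=[CH:9]/[CH:6]=[CH2:7])nc1>>c1ccc(/[CH:3]=[CH:8]/[CH:1]=[CH:10]\[CH:9]=[CH:6]/[CH3:7])nc1`

The two reactions shown share their class: either one, taken from left to right as drawn, is a [1,7]-sigmatropic hydrogen shift.

Common to both reactions is a chain of seven carbon atoms, running C3, C8, C1, C10, C9, C6, C7, together with the hydrogen H3. On the left-hand side of the 4-fluorophenyl member and of the 2-pyridyl member alike, C3 is a saturated carbon carrying H3, a second hydrogen and a ring, and C7 is a methylene end of the chain. On the right-hand side of each, C3 carries one hydrogen and the ring, and C7 is a methyl end with the former H3 as its third hydrogen.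

The H3-C7 bond forms and the H3-C3 bond breaks. C3-C8, C1-C10 and C9-C6 each rise to a double bond, while C8-C1, C10-C9 and C6-C7 each drop to a single bond.

The one group that is changed is the ring. It stands directly on C3, an atom whose bonds change, on both sides of each reaction. In the 4-fluorophenyl member, the fluorine lies opposite the ring carbon joined to C3. In the 2-pyridyl member, the ring carbon joined to C3 is next to the ring nitrogen.

One definition serves both members: right-hand side less left-hand side, taken between the reactant and the product, each at its lowest located minimum; which member has the lower, that is the more negative, reaction energy is said only for differences above 1.0 kcal/mol; only the kind of energy changes; level and medium stay B3LYP-D3(BJ)/def2-SVP and the gas phase; reactants and products keep the structures optimised at B3LYP-D3(BJ)/def2-SVP, where their harmonic frequencies are computed as well; each free energy is that of ideal gases at 1 atm and 298.15 K.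

In electronic energy the reaction energy of the 4-fluorophenyl member is -7.8 kcal/mol and that of the 2-pyridyl member -8.6 kcal/mol: a difference of 0.8 kcal/mol, too close to call.

In free energy, -7.5 kcal/mol is computed as the reaction energy of the 4-fluorophenyl member, -8.6 kcal/mol as that of the 2-pyridyl member, so that the 2-pyridyl member lies 1.1 kcal/mol lower.

The 2-pyridyl member's reaction energy less the 4-fluorophenyl member's equals the energy of an exchange on paper, in which the 2-pyridyl member's reaction runs forwards and the 4-fluorophenyl member's backwards.

As the kind of energy changes, the 4-fluorophenyl member's reaction energy shifts by +0.3 kcal/mol, the 2-pyridyl member's by 0.0 kcal/mol: the difference goes from -0.8 kcal/mol to -1.1 kcal/mol, a change of 0.3 kcal/mol.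

The count for this class covers 140 pairs built from 63 reactions: signs aside, the median is 0.3 kcal/mol for a reaction energy's shift and 0.5 kcal/mol for a difference's change, and 0.8 kcal/mol bounds the change in eight pairs out of ten; of 90 pairs with a lower member in electronic energy, that member is still the lower in free energy in 80, the other one in none, and the call is too close in 10; the pairs counted for the class include this pair.

On a further pair from this class, the difference in electronic energy is kept as the estimate in free energy, with 0.8 kcal/mol either way covering eight cases out of ten; the ranking is kept in 80 of 90 ranked pairs; in this class one reaction energy alone shifts no more than a difference changes: 0.3 kcal/mol against 0.5 kcal/mol in the median; the 0.8 kcal/mol reflects how the differences scatter, not how accurate the harmonic treatment is.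

This pair's own difference changes by 0.3 kcal/mol between the two settings, within the rule's 0.8 kcal/mol; the call is too close in electronic energy; in free energy the lower reaction energy belongs to the 2-pyridyl member.

How often such an estimate holds was counted on some computed cases of the class; for further cases it may hold less often.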